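The bonds to be made and broken stand in the labelled reaction `C[c:6]1[n:4][n:3][n:2](-c2cccc(C3CCC3)c2)[n:8]1>>C[C:6]#[N+:8][N-:2]c1cccc(C2CCC2)c1.[N:4]#[N:3]`: C6-N4 and N2-N3 break, and no bond forms between atoms that were apart. Two further bonds, C6-N8 and N3-N4, stay in place and change in order.

As drawn, from left to right, this step is a loss of dinitrogen from a 2,5-disubstituted tetrazole to a nitrile imine.

What is the reactant? It is `C[c:6]1[n:4][n:3][n:2](-c2cccc(C3CCC3)c2)[n:8]1`, a five-membered ring of one carbon and four nitrogens. Going round the ring from the carbon, the atoms run C6, N4, N3, N2, N8 and back to C6. Each ring atom is therefore bonded to two neighbours in that sequence, and the molecule as drawn bears no formal charge.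

Which groups sit at the reacting atoms? C6 bears a methyl group. N2 bears a phenyl ring, and that ring carries a cyclobutyl group in the meta position to its bond with N2. N3, N4 and N8 bear no substituent. Next to C6 stand N4 and N8, and next to N2 stand N3 and N8, which puts N8 between the two substituted ring atoms.

What do the two cuts leave? Breaking C6-N4 and N2-N3 opens the ring at two places and divides it into two fragments. One fragment consists of N3 and N4 alone, with nothing attached to either atom: this is `[N:4]#[N:3]`, dinitrogen, a neutral molecule drawn with a triple bond between N3 and N4.

And the other fragment? It holds C6, N8 and N2 with all the substituents: this is `C[C:6]#[N+:8][N-:2]c1cccc(C2CCC2)c1`, an open chain. It runs from the methyl group through C6 and N8 to N2, and on to the phenyl ring. C6-N8 is drawn there as a triple bond. N8 carries a formal positive charge and N2 a formal negative charge, which cancel. The methyl group, the phenyl ring and the cyclobutyl group keep all their bonds as drawn.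

Both ends of the path are now in view. How far along it does the saddle point lie, and where does this step stand among its like?

At B3LYP-D3(BJ)/def2-SVP in the gas phase: electronic energies, counted from the minimum at the reactant end of the path; a bond's progress is the share made of its change in Wiberg bond order between the path's two ends.

39.7 kcal/mol up to the saddle point, +19.1 kcal/mol from end to end of the path.

The saddle point in numbers: C6-N4 1.78 Å (bond order 0.53) and N2-N3 2.19 Å (bond order 0.31).

68%: so far, on the mean, the two breaking bonds have come at the saddle point; over 74 steps of the class, computed alike, the median is 68%, and the middle eight tenths run from 67% to 71%: this step lies at that median.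

Up to a reaction energy of +20.4 kcal/mol, their median, these steps make up the less uphill half, with saddle points at a median of 68%; the other half at 69%: within a point of each other: in this class the two halves do not part; this step is of the less uphill half.

Beside two other classes computed alike, from the most downhill on, each with its median reaction energy and the median of how far the bonds have come at its saddle points: 405 steps of the kind a 1,3-dipolar cycloaddition of a sulfine (a thiocarbonyl oxide) to an alkyne: -57.5 kcal/mol, 30%; 90 steps of the kind a Wolff rearrangement: -23.2 kcal/mol, 40%; this step's own class, 74 steps: +20.4 kcal/mol, 68%.

A next step of this step's class has 3 points to allow for around the class's median: eight of ten or more of its steps keep within that. At the more reliable ωB97M-V/def2-TZVP the median reaction energy for the 1,3-dipolar cycloaddition of a sulfine to an alkyne would be about -50 kcal/mol in place of -57.5 kcal/mol. At ωB97M-V/def2-TZVP the median reaction energy for the Wolff rearrangement would be about -33 kcal/mol in place of -23.2 kcal/mol.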